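Look first at what sits around the reacting atoms in `CS[C:9](=[S:4])[O:5][CH2:2][CH2:7]N(C)C(C)=O`. C9 carries a methylthio group, a double bond to S4 and a single bond to O5. O5 leads on to the methylene carbon C2, and C2 is joined to C7. C7 holds H7 and the nitrogen of an amide group, and that nitrogen also bears a methyl group and an acetyl group.

Now you can write the step as drawn: `CS[C:9](=[S:4])[O:5][CH2:2][CH2:7]N(C)C(C)=O>>CS[C:9]([SH:4])=[O:5].CC(=O)N(C)[CH:7]=[CH2:2]`.

The step drawn here, read from left to right, is a Chugaev elimination.

What has to change? H7-S4 forms, while H7-C7 and C2-O5 break. C7-C2 rises to a double bond, O5-C9 rises to a double bond, and C9-S4 drops to a single bond. On the right, you find the former H7 on S4 in `CS[C:9](=[O:5])[SH:4]`, and you find C7 and C2 in `[CH2:2]=[CH:7]N(C)C(C)=O`. S4, C9, O5, C2, C7 and H7 make up a ring of six atoms at the transition state.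

From these structures, one would expect the whole change to run in a single stage through that ring. The forecaster expected H7-S4 to change before H7-C7. It reasoned that the transition state would lie roughly midway. The forecaster judged that moderate heating should be enough here. It reasoned that the nitrogen on C7 would conjugate with the new double bond, and that this should trim the barrier of a plain alkyl case.

Now let us walk the path. Two conventions come first. Barriers are counted from the minimum at the reactant end of the path; unless something else is named they are given in electronic energy, in the gas phase, at B3LYP-D3(BJ)/def2-SVP. Bond orders are Wiberg bond orders in the IAO basis.

How many stages does the path have? The blind forecast that the path would run in one stage holds: the path runs in one stage.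

Keep your eye on C2-O5 and on the two bonds to H7. At 51% of the stretch of the path in which the bonds change the electronic energy at B3LYP-D3(BJ)/def2-SVP in the gas phase is 41.5 kcal/mol above the minimum at the reactant end of the path, with H7-S4 at 1.92 Å (bond order 0.21), H7-C7 at 1.18 Å (0.68), C2-O5 at 2.00 Å (0.41).

Where does the transition state lie? The transition state lies at 58% of the stretch of the path in which the bonds change. The blind forecast that the transition state would be central holds: judged by how far the bond changes have come at the transition state, 44% on average (under 40% early, over 60% late), the transition state is central; the per cent of the stretch says where it lies on the way, which is another measure.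

How high is it? For this climb, the calculation finds a barrier of 48.4 kcal/mol in electronic energy above the minimum at the reactant end of the path at ωB97M-V/def2-TZVP//B3LYP-D3(BJ)/def2-SVP in the gas phase. On the path itself, the computed climb is a barrier of 42.1 kcal/mol in electronic energy above the minimum at the reactant end of the path at B3LYP-D3(BJ)/def2-SVP in the gas phase. The blind forecast of 32.0 kcal/mol for the barrier in electronic energy above the minimum at the reactant end of the path at B3LYP-D3(BJ)/def2-SVP in the gas phase was 10.1 kcal/mol too low.

Do the bonds change together or one after the other? Along the path C2-O5 changes before H7-C7. As to the two bonds at H7, the blind forecast that H7-S4 would change before H7-C7 along the path stays open: the calculation does not settle it.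

Now take H7-S4, H7-C7 and C2-O5 once more. At 75% of the stretch of the path in which the bonds change the electronic energy at B3LYP-D3(BJ)/def2-SVP in the gas phase is 36.0 kcal/mol above the minimum at the reactant end of the path, with H7-S4 at 1.52 Å (bond order 0.67), H7-C7 at 1.55 Å (0.25), C2-O5 at 2.15 Å (0.13). At 75% of that stretch the path is not yet at its end: the energy there lies 36.5 kcal/mol above the minimum at the product end of the path. The calculation gives a reaction energy in electronic energy between the minima at the two ends of the path at B3LYP-D3(BJ)/def2-SVP in the gas phase that comes to -0.5 kcal/mol.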